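Student: How close can someone get to the barrier and the transition state of this ring closure from the drawings alone?

Let us begin with what the forecaster could see. It had the two structures, `C[c:5]1[n:2][c:9](N)o[c:4]1C` and `C[C:5]1=[N:2][C:9]2(N)O[C:4]21C`, the list of bonds that change, and the method and medium. It saw no energy, no distance and no bond order from the calculation.

The drawings say this much. The reactant is a five-membered ring that holds one oxygen and one nitrogen. C9 carries the amino group, and C4 and C5 each carry a methyl group. C9 and C4 are both joined to the ring oxygen and have no bond to each other. In the product C9-C4 forms, so a three-membered ring of C9, the oxygen and C4 stands fused to a four-membered ring of C9, N2, C5 and C4. No bond breaks.

Now the reasoning. The forecaster reasoned that the closure would give up the stabilization of the conjugated five-membered ring and would build two small rings at once. It expected the product to lie high above the reactant. The forecaster held that the amino group and the methyl groups would help only slightly. On these arguments it expected a very high barrier for a thermal process. The forecaster concluded that the transition state should look like the product, and it guessed a late position on the path. It expected that the new bond would already be well formed there, with a C9-C4 separation closer to the product value than to the reactant value.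

Next, what the calculation gives. For the geometry, the saddle point shows a C9-C4 distance of 1.74 Å at the transition state, and the closed ring shows a C9-C4 distance of 1.47 Å at the product end of the path. A word on terms: by bond order is meant the Wiberg bond order in the IAO basis, by charge the IAO charge, at B3LYP-D3(BJ)/def2-SVP. The calculation gives a bond order of 0.46 for C9-C4 at the transition state, and C9-C4 has covered 47% of the way to its product bond order. Around the ring it finds a bond order of 1.58 for C5-N2 and a bond order of 0.98 for C9-N2. As for the course of the path, the path has a single stage.

Then the energies, and their convention: barriers are counted from the minimum at the reactant end of the path; unless something else is named they are given in electronic energy, in the gas phase, at M06-2X/def2-TZVP//B3LYP-D3(BJ)/def2-SVP. The calculation gives a barrier of 84.7 kcal/mol in electronic energy above the minimum at the reactant end of the path at M06-2X/def2-TZVP//B3LYP-D3(BJ)/def2-SVP in the gas phase. For the whole step it gives a reaction energy of 70.3 kcal/mol in electronic energy between the minima at the two ends of the path at M06-2X/def2-TZVP//B3LYP-D3(BJ)/def2-SVP in the gas phase.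

Now you can take the guesses one by one. On the height of the climb: the blind forecast of 58.0 kcal/mol for the barrier in electronic energy above the minimum at the reactant end of the path at M06-2X/def2-TZVP//B3LYP-D3(BJ)/def2-SVP in the gas phase came out 26.7 kcal/mol too low. On the new bond: the blind forecast of 1.92 Å for C9-C4 at the transition state came out 0.18 Å too long. On where the saddle point stands along the path: the blind forecast that the transition state would be late does not hold: the transition state is central.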